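`C[C:4](=O)[N+:3](C)([O-:7])[CH:9](C)C`

Student: If a paper quotes a barrier for this step, what should I make of that number?

Tutor: Start with the drawing. On the positively charged nitrogen N3 sit four groups: an acetyl group attached through its carbonyl carbon C4, a methyl group, the negatively charged oxygen O7, and an isopropyl group attached through C9. The reaction as drawn is `C[C:4](=O)[N+:3](C)([O-:7])[CH:9](C)C>>C[C:4](=O)[N:3](C)[O:7][CH:9](C)C`. In this step, as in every member of its class, a carbon-oxygen bond forms and a carbon-nitrogen bond breaks; the members are steps that start from one molecule, all from a public data set and recomputed here. Of a structure only the changing bonds, and which of them have an atom in common, decide on membership; 10 non-hydrogen atoms is the largest member's size.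

Now the step itself. The reactant carries both formal charges, on the neighbouring atoms N3 and O7. C9 bears one hydrogen and two methyl groups, and its fourth bond goes to N3. O7 has a single bond to N3 and no other bond. C4 bears a doubly bonded oxygen and a methyl group. The reacting carbon is C9, and its new partner is O7, the atom attached to N3 in the reactant. C9-N3 breaks and C9-O7 forms in the same step, and these two bonds have C9 in common. What is new in the product is the C9-O7 bond: O7 now bears N3 and C9 and has no formal charge, while N3 bears three groups and has no formal charge.

Measured from the minimum at the reactant end of the path, the two barriers share one level, B3LYP-D3(BJ)/def2-SVP, which also gave geometries and harmonic frequencies; the gas counts as ideal, 1 atm, 298.15 K; in this class one molecule passes through the saddle point. A free energy of activation holds more than the electronic barrier: the changes in zero-point energy and thermal enthalpy, and the entropy change times minus the temperature. In electronic energy the barrier is 47.9 kcal/mol, in free energy 46.0 kcal/mol: this step's correction comes to -1.9 kcal/mol. The entropy term alone comes to -0.1 kcal/mol: a single molecule keeps its translation and nearly all its rotation on the way to the saddle point. Among 137 steps of this class the correction runs from -3.4 kcal/mol to -0.6 kcal/mol in four cases of five, with -2.3 kcal/mol as its median; the step told here lies inside that range. With only the electronic barrier of a further step in hand: take off 2.3 kcal/mol, keep 1.7 kcal/mol as margin; at least four of five counted steps lay inside. On this step the rule predicts 45.6 kcal/mol, the calculation finds 46.0 kcal/mol, 0.4 kcal/mol away, inside the margin.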